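`C[Se@:3](=[O:7])[C:9](C)(C)[CH2:6]c1cccnc1`

Three bonds have to change, H6-O7, H6-C6 and C9-Se3, and their non-hydrogen atoms carry these labels in the reaction as drawn: `C[Se@:3](=[O:7])[C:9](C)(C)[CH2:6]c1cccnc1>>C[Se:3][OH:7].C[C:9](C)=[CH:6]c1cccnc1`. The step drawn here, read from left to right, is a selenoxide syn elimination.

The left side is one molecule, `C[Se@:3](=[O:7])[C:9](C)(C)[CH2:6]c1cccnc1`. Its selenium atom, Se3, bears a methyl group, the oxygen O7 through a drawn double bond, and the carbon C9, and it is drawn as a stereocentre. C9 bears two methyl groups and is joined to C6, a methylene carbon. C6 has two hydrogens, of which the one that moves is here called H6, and it also bears a pyridine ring, joined at the position next but one to the ring nitrogen.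

The right side is two molecules. One is `C[Se:3][OH:7]`, a selenenic acid, in which a single bond joins Se3 to O7. The other is `CC(C)=Cc1cccnc1`, an alkene that has the pyridine ring on its double bond.

The one new bond on the product side is H6-O7. H6-C6 is lost, and C9-Se3 is lost as well. C6-C9 rises to a double bond. C9 bears two identical methyl groups, so this alkene has no cis and trans forms. The stereocentre at Se3 is absent from the right side.

The geometries, the harmonic frequencies and the energies all come from one level, B3LYP-D3(BJ)/def2-SVP in the gas phase; the two reaction energies told here are taken between the separate, relaxed molecules of the two sides, as the product side's energy less the reactant side's; throughout this class one molecule becomes two; free energies are for ideal gases at 298.15 K, each species at 1 atm. In electronic energy the reaction energy is 1.8 kcal/mol, in free energy -14.1 kcal/mol: this step's correction comes to -15.9 kcal/mol. By itself the entropy term is -14.2 kcal/mol: each of the two products has translation and rotation of its own, where the one reactant had a single share; beside the entropy term stands -1.7 kcal/mol of zero-point energy and thermal enthalpy. Class aside, over 8,144 computed steps in which one molecule becomes two, none larger than 24 non-hydrogen atoms, the median of the corrections is -15.1 kcal/mol and four in five fall between -17.1 kcal/mol and -13.3 kcal/mol; where no class is known, take 15.1 kcal/mol off the electronic reaction energy and keep a margin of 2.0 kcal/mol. The margin is too narrow for some kinds of splitting, though, which take off about 18 kcal/mol. In this one class 106 steps are counted: median correction -15.1 kcal/mol, four fifths of them between -16.4 kcal/mol and -14.1 kcal/mol; this step lies inside that range. To estimate the reaction energy in free energy of a further step of this class, take 15.1 kcal/mol off its electronic reaction energy and allow 1.3 kcal/mol, as far as that range reaches from the median; neither margin says how accurate a reaction energy is at this level: each measures the spread of the correction. Here the rule by the count of molecules yields -13.3 kcal/mol and the calculation -14.1 kcal/mol: a gap of 0.8 kcal/mol, inside that rule's margin of 2.0 kcal/mol. By the class's median, 1.8 kcal/mol less 15.1 kcal/mol, the estimate for this step is -13.3 kcal/mol: a gap of 0.8 kcal/mol to the computed -14.1 kcal/mol, inside the class's margin of 1.3 kcal/mol; of the two rules neither lands nearer.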